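`CC(=O)OC[C@@H]1[C@@H](C)[C@@:6]2(C)[N:8]=[N:3][C@@H:7]1[N:4]=[N:2]2`

Start at the two bridgehead carbons of the drawing: C6 carries a methyl group and C7 a hydrogen. Next to C7 stands the ring carbon with the acetate ester on its methylene arm, and next to C6 the ring carbon with a second methyl group. The reaction as drawn is `CC(=O)OC[C@@H]1[C@@H](C)[C@@:6]2(C)[N:8]=[N:3][C@@H:7]1[N:4]=[N:2]2>>CC(=O)OC[C@@H]1[C@@H](C)[C:6](C)=[N:8][N:3]=[CH:7]1.[N:4]#[N:2]`. The step drawn here, read from left to right, is a retro-Diels-Alder loss of dinitrogen from the bridged adduct of an azine and an alkene or allene. The starting material, `CC(=O)OC[C@H]1[C@H:7]2[N:4]=[N:2][C@:6](C)([N:8]=[N:3]2)[C@@H]1C`, is a cage of three two-atom bridges. One bridge is the N2-N4 double bond, one is the N3-N8 double bond, and the third is the pair of substituted carbons. Each ring of the cage has six members. On the other side of the arrow stand two molecules. One is `[N:4]#[N:2]`, dinitrogen, made of N2 and N4. The other is `CC(=O)OC[C@H]1[CH:7]=[N:3][N:8]=[C:6](C)[C@@H]1C`, a single six-membered ring of four carbons and two nitrogens. Two carbon-nitrogen single bonds break: C6-N2 and N4-C7. The drawing joins no new pair of atoms; what is new on the product side is the order of bonds already there. N2-N4 goes from a double bond to the triple bond of dinitrogen. N3-N8 drops to a single bond. C6-N8 rises to a double bond, and C7-N3 rises to a double bond. C6 and C7 are stereocentres in the cage, and in the ring product each is a doubly bonded carbon with no stereo mark. The class is one in which one molecule becomes two; the level is B3LYP-D3(BJ)/def2-SVP in the gas phase, for geometries and harmonic frequencies too; for both reaction energies the reactant side's energy is taken off the product side's: a difference between the separate, relaxed molecules of the two sides. This step has an electronic reaction energy of -31.9 kcal/mol; with zero-point energy it stands at -35.8 kcal/mol: a correction of -3.9 kcal/mol. Every vibration keeps some energy even at absolute zero, its zero-point energy; one molecule ends as two, so some vibrations have turned into free motion, and the product side holds less zero-point energy. For the 8,144 computed steps of whatever class in which one molecule becomes two, the largest with 24 non-hydrogen atoms, the correction has a median of -3.8 kcal/mol, and four in five lie between -5.0 kcal/mol and -2.4 kcal/mol; without a class to go by, the estimate is the electronic reaction energy less 3.8 kcal/mol, give or take 1.4 kcal/mol. For the 538 steps counted in this class alone the correction has a median of -4.1 kcal/mol and spans -4.4 kcal/mol to -3.8 kcal/mol in four cases of five; the step told here stands inside that range. To estimate the reaction energy with zero-point energy of a further step of this class, take 4.1 kcal/mol off its electronic reaction energy and allow 0.3 kcal/mol, that range's farthest reach from its median; a margin here is on the correction alone, not on the reaction energy's own accuracy. For this step the coarser estimate is -35.7 kcal/mol, the computed value -35.8 kcal/mol: 0.1 kcal/mol away, inside the coarser rule's margin of 1.4 kcal/mol. The class's rule, worked likewise: -31.9 kcal/mol less 4.1 kcal/mol gives -36.0 kcal/mol, 0.2 kcal/mol from the computed -35.8 kcal/mol, inside the class's margin of 0.3 kcal/mol; the nearer estimate is the coarser one.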